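Question: how high is the barrier of the cycloaddition of `CC1=CCC=C1` to `N#C/C=C\C#N`, and what does each level of theory give for it on the same set of optimised geometries?

Answer. Start with the drawn structures. In `C[C:4]1=[CH:5]C[CH:9]=[CH:6]1` a five-membered ring holds two double bonds, C5-C4 and C6-C9, joined through the single bond C4-C6. C4 bears a methyl group. C5 and C9 each carry one hydrogen and are both linked to the ring's methylene carbon. In `N#C/[CH:2]=[CH:8]\C#N` the double bond C2-C8 carries a cyano group at each end, and the two cyano groups stand on the same side of it.

The product `C[C:4]1=[CH:6][C@@H:9]2C[C@H:5]1[C@H:2](C#N)[C@@H:8]2C#N` tells which bonds change. C5-C2 forms and C9-C8 forms. C5-C4, C6-C9 and C2-C8 each drop to a single bond, while C4-C6 rises to a double bond. The methyl group stays on C4, next to the new bond at C5, and each cyano group ends on a carbon that has taken up one new bond. At the saddle point the reacting atoms form a ring of six atoms, and its shape is endo.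

How high does this saddle point lie above the two molecules? A convention comes before any energy: energies are given in electronic energy at B3LYP-D3(BJ)/def2-SVP in the gas phase, unless something else is named, and a barrier is counted from the separated molecules. The optimisation itself yields a barrier of 4.2 kcal/mol in electronic energy above the separated molecules at B3LYP-D3(BJ)/def2-SVP in the gas phase. For the step as a whole it gives a reaction energy in electronic energy between the separate, relaxed molecules of the two sides at B3LYP-D3(BJ)/def2-SVP in the gas phase that comes to -30.0 kcal/mol.

What do the other levels give as single points on these geometries? Taking the same functional name with another basis set, the result is a barrier of 14.5 kcal/mol in electronic energy above the separated molecules at B3LYP/6-31G(d)//B3LYP-D3(BJ)/def2-SVP in the gas phase. Set against the level of the geometries, in electronic energy in the gas phase, the change from B3LYP-D3(BJ)/def2-SVP to B3LYP/6-31G(d)//B3LYP-D3(BJ)/def2-SVP raises the barrier, counted from the separated molecules, by 10.4 kcal/mol.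

Next in the small basis set comes a barrier of 1.3 kcal/mol in electronic energy above the separated molecules at PBE0-D3(BJ)/def2-SVP//B3LYP-D3(BJ)/def2-SVP in the gas phase. Here in electronic energy in the gas phase, the change from B3LYP-D3(BJ)/def2-SVP to PBE0-D3(BJ)/def2-SVP//B3LYP-D3(BJ)/def2-SVP lowers the barrier, counted from the separated molecules, by 2.9 kcal/mol.

Three levels remain. One of them returns a barrier of 8.8 kcal/mol in electronic energy above the separated molecules at M06-2X/def2-TZVP//B3LYP-D3(BJ)/def2-SVP in the gas phase, and in electronic energy in the gas phase, the change from B3LYP-D3(BJ)/def2-SVP to M06-2X/def2-TZVP//B3LYP-D3(BJ)/def2-SVP raises the barrier, counted from the separated molecules, by 4.7 kcal/mol. For the next, in electronic energy in the gas phase, the change from B3LYP-D3(BJ)/def2-SVP to ωB97X-D/def2-TZVP//B3LYP-D3(BJ)/def2-SVP raises the barrier, counted from the separated molecules, by 7.0 kcal/mol. For the remaining one, in electronic energy in the gas phase, the change from B3LYP-D3(BJ)/def2-SVP to ωB97M-V/def2-TZVP//B3LYP-D3(BJ)/def2-SVP raises the barrier, counted from the separated molecules, by 4.9 kcal/mol.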